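`Fc1ccc([C@H:4]2[CH:2]=[CH:8][S:7]2)cc1>>Fc1ccc(/[CH:4]=[CH:2]/[CH:8]=[S:7])cc1`

`Fc1c(F)c(F)c([C@@H:4]2[CH:2]=[CH:8][S:7]2)c(F)c1F>>Fc1c(F)c(F)c(/[CH:4]=[CH:2]/[CH:8]=[S:7])c(F)c1F`

Each of the two reactions drawn here, read from left to right, is a four-electron ring opening of a 2H-thiete.

Same in both: the ring and the bonds that change in it. Each reactant is a four-membered ring of three carbons and one sulfur, with one carbon-carbon double bond inside the ring. Going round it, C4 is the saturated ring carbon, bonded to S7 and C2, and it carries one hydrogen and the aryl group. C2 and C8 are the two alkene carbons, each with one hydrogen, and C8 is bonded to S7.

One bond breaks: S7-C4. No bond forms between atoms that were unconnected. As drawn, C2-C4 rises to a double bond, S7-C8 rises to a double bond, and C8-C2 drops to a single bond.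

What differs is the aryl group on C4, which sits directly on an atom that loses a bond. In the 4-fluorophenyl member, the phenyl ring has one fluorine, at the ring position opposite the carbon attached to C4, and hydrogens on the other four positions. In the pentafluorophenyl member, all five of those positions bear fluorine.

Each product is an open chain running from the aryl group through C4, C2 and C8 to S7, and it ends in a thioaldehyde group. The aryl group stays on C4.

Either member's barrier starts from the reactant at its lowest located minimum; no lower barrier is named where the two lie within 1.0 kcal/mol; each structure is optimised at B3LYP-D3(BJ)/def2-SVP, and the harmonic frequencies are computed on it at the same level; the barriers are given at B3LYP-D3(BJ)/def2-SVP, in the gas phase, all of them; 298.15 K and 1 atm, ideal gas, are the conditions of the free energies.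

The 4-fluorophenyl member's barrier stands at 14.0 kcal/mol and the pentafluorophenyl member's at 15.9 kcal/mol in electronic energy; between the two lies a gap of 1.9 kcal/mol, the 4-fluorophenyl member being the lower.

In free energy one finds a barrier of 13.5 kcal/mol for the 4-fluorophenyl member and of 15.0 kcal/mol for the pentafluorophenyl member; the gap is 1.5 kcal/mol, and the lower barrier is the 4-fluorophenyl member's.

The change from electronic energy to free energy moves the 4-fluorophenyl member's barrier by -0.5 kcal/mol and the pentafluorophenyl member's by -0.9 kcal/mol; the gap between the two, counted as the pentafluorophenyl member's barrier less the 4-fluorophenyl member's, changes from +1.9 kcal/mol to +1.5 kcal/mol, by 0.4 kcal/mol.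

Taking the counted pairs of the class together, 114 pairs of 91 reactions, a gap moves by 0.2 kcal/mol in the median where a barrier moves by 1.2 kcal/mol (sizes alone), and by 0.5 kcal/mol or less in eight pairs of ten; among the 72 pairs with a called gap in electronic energy the order is the same in free energy for 69, the other way round for none and too close to call for 3; this pair is one of those counted.

Turning to a further pair of the class, the gap in free energy is estimated as the gap in electronic energy, plus or minus 0.5 kcal/mol in eight cases of ten; a single barrier is another matter: its median move, 1.2 kcal/mol, is at least twice the gap's, 0.2 kcal/mol; these numbers leave aside how near the harmonic treatment comes to the truth.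

This pair's own move of the gap, 0.4 kcal/mol, lies within the 0.5 kcal/mol that covers eight cases of ten; and the order stands: the lower barrier is the 4-fluorophenyl member's in electronic energy and in free energy.

How often such an estimate holds was counted on some computed cases of the class; for further cases it may hold less often.

The electronic barriers are better taken from ωB97M-V/def2-TZVP, which on the same geometries gives 21.6 kcal/mol for the 4-fluorophenyl member and 23.5 kcal/mol for the pentafluorophenyl member.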